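Let us draw the reactant end of the path and stay there a moment, with every bond as it is on the board. The molecule is `[H]/[O+:6]=[C-:1]\[CH:8](C)/[C:9](N)=C\C`. C1 is the carbon that carries the formal negative charge, and it is doubly bonded to O6, which carries the formal positive charge and a hydrogen. C1 is joined to C8, a carbon with one hydrogen and a methyl group. C8 in turn is joined to C9, the alkene carbon that bears the amino group. On the other side of the arrow we write `C/C=[C:9](N)\[C:1]([OH:6])=[CH:8]/C`. There C9 is attached to C1, O6 is a plain hydroxyl oxygen, and C8 is an alkene carbon.

So the bookkeeping is short. C1-C9 forms. C9-C8 breaks. C1-O6 drops to a single bond, and C1-C8 rises to a double bond. The alkenyl group on C9 moves from one carbon to its neighbour, and at the saddle point C1, C8 and C9 make up a three-membered ring, with O6 outside it.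

What do we want to know? How do the two bonds to C9 stand at the start of the stretch in which they change? Where on that stretch does the transition state lie, and how high is it? And do the two bonds change as a pair or in sequence?

Two conventions for the board: the bond orders are of Wiberg's kind, in the IAO basis and the charges are IAO charges. And for the energies, the level is B3LYP-D3(BJ)/def2-SVP in the gas phase and the energies are given in electronic energy, unless something else is named; a barrier is counted from the minimum at the reactant end of the path.

We begin with the distance between C1 and C9 across the C8 corner, and with the bond that still holds C9 to C8. In the calculation, 2% into the stretch of the path in which the bonds change, the electronic energy at B3LYP-D3(BJ)/def2-SVP in the gas phase stands at 5.4 kcal/mol above the minimum at the reactant end of the path; C1-C9 is 2.20 Å long (bond order 0.11), C9-C8 is 1.54 Å long (0.93).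

Next we ask for the top of the path. On its position, the transition state comes at 52% of the stretch of the path in which the bonds change. The computed path has a barrier of 21.7 kcal/mol in electronic energy above the minimum at the reactant end of the path at B3LYP-D3(BJ)/def2-SVP in the gas phase. A single-point energy on the same geometries yields a barrier of 24.3 kcal/mol in electronic energy above the minimum at the reactant end of the path at ωB97M-V/def2-TZVP//B3LYP-D3(BJ)/def2-SVP in the gas phase.

Now we walk past the saddle point and look at the same corner of the triangle again, at C9 and its two carbon partners. There, 73% into the stretch of the path in which the bonds change, the electronic energy at B3LYP-D3(BJ)/def2-SVP in the gas phase stands at 15.3 kcal/mol above the minimum at the reactant end of the path; C1-C9 is 1.57 Å long (bond order 0.86), C9-C8 is 1.93 Å long (0.31).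

That leaves the question of sequence for the two bonds to C9. For the migrating carbon, along the path C9-C8 lags behind C1-C9.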